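Look at which groups sit on the reacting atoms in `C[CH2:6][O:1][CH2:7][N:3](O)C#N>>[O:1]=[CH2:7].C[CH2:6][N:3](O)C#N`. The bonds that change in this step: a carbon-nitrogen bond forms, a carbon-nitrogen bond breaks, a carbon-oxygen bond breaks and a carbon-oxygen single bond becomes a double bond; the members of its class, steps that start from one molecule, drawn from two public data sets and recomputed here, share this pattern. The class takes in which changing bonds share an atom and leaves out all else in a structure; in size the members go up to 10 non-hydrogen atoms. What do you have in the reactant `C[CH2:6][O:1][CH2:7][N:3](O)C#N`? It is one open chain with an ether oxygen, O1, that carries two carbons. On one side stands C6, the methylene of an ethyl group. On the other side stands C7, a methylene that links O1 to N3. And N3? That nitrogen carries three groups: C7, a hydroxyl group and a cyano group. As drawn, C6 and N3 are joined only through O1 and C7. Which bonds must change? C6-O1 breaks and C6-N3 forms, so the ethyl group passes from oxygen to nitrogen. C7-N3 breaks, and C7-O1 rises to a double bond. At the saddle point the reacting atoms C6, O1, C7 and N3 form a ring of four atoms. What comes out? Two molecules: formaldehyde `[CH2:7]=[O:1]`, with its new double bond between C7 and O1, and `C[CH2:6][N:3](O)C#N`, where N3 now bears the ethyl group through C6. Both barriers are electronic energies in the gas phase, counted from the minimum at the reactant end of the path, on geometries from B3LYP-D3(BJ)/def2-SVP. This step's barrier is 77.5 kcal/mol at B3LYP/def2-SVP and 76.0 kcal/mol at B3LYP-D3(BJ)/def2-SVP: it moves by -1.5 kcal/mol. For that change the class's median is -0.9 kcal/mol over 128 steps computed alike; eight of ten lie between -2.0 kcal/mol and -0.4 kcal/mol; this step lies inside that span. A median move of -0.9 kcal/mol is less than the scatter around it: the allowance counts for more than the median; take the barrier at B3LYP/def2-SVP of a next step computed alike and add the median of its class; the barrier at B3LYP-D3(BJ)/def2-SVP should lie within 1.1 kcal/mol of that: eight of ten or more of the counted steps lay inside. Two distances for this step: 1.5 kcal/mol between its barriers at B3LYP/def2-SVP and at B3LYP-D3(BJ)/def2-SVP as they stand, 0.6 kcal/mol once the median is added (76.6 kcal/mol): the latter is within the allowance. This step belongs to the 128 steps counted.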